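`COC[C:9](=[O:2])[N:6](C)[Si:1](C)(C)C>>COC/[C:9]([O:2][Si:1](C)(C)C)=[N:6]\C`

`C[N:6]([C:9](c1cccnc1)=[O:2])[Si:1](C)(C)C>>C/[N:6]=[C:9](\c1cccnc1)[O:2][Si:1](C)(C)C`

Read from left to right, both reactions drawn here are of one class: each is a 1,3-shift of a silyl group from nitrogen to oxygen.

One change separates the two structures: the group on C9. The methoxymethyl member has a methylene carbon there, carrying a methoxy oxygen and then a methyl; the 3-pyridyl member has a pyridine ring there. That ring has six atoms, one of them nitrogen, and it is attached through the carbon one atom removed from the ring nitrogen. Everything else is shared. Each reactant is an amide: C9 is the carbonyl carbon, double-bonded to O2 and single-bonded to N6, and N6 carries a methyl group plus the trimethylsilyl group through Si1. Same bookkeeping for both members: Si1-O2 forms and Si1-N6 breaks. C9-O2 drops to a single bond, and N6-C9 rises to a double bond. Note for later: the varied group sits on C9, which neither gains nor gives up a bond to any atom. C9 is next to O2, the atom that takes up silicon, and next to N6, the atom that gives it up. Each product is a silyl imidate, with the trimethylsilyl group on O2, the methyl group kept on N6 and the varied group kept on C9.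

No lower barrier is named where the two lie within 1.0 kcal/mol; both kinds of energy are computed on one set of geometries, optimised at B3LYP-D3(BJ)/def2-SVP, with the harmonic frequencies from there; for either member a barrier is the height above the reactant at its lowest located minimum; the level and the medium stay the same throughout: B3LYP-D3(BJ)/def2-SVP, in the gas phase; 298.15 K and 1 atm, ideal gas, are the conditions of the free energies. In electronic energy the calculation gives 17.9 kcal/mol for the methoxymethyl member and 16.8 kcal/mol for the 3-pyridyl member; the gap is 1.1 kcal/mol, and the lower barrier is the 3-pyridyl member's. In free energy, the methoxymethyl member has a barrier of 18.1 kcal/mol and the 3-pyridyl member one of 16.9 kcal/mol, a gap of 1.2 kcal/mol with the 3-pyridyl member as the lower. From electronic energy to free energy the methoxymethyl member's barrier moves by +0.2 kcal/mol and the 3-pyridyl member's by +0.1 kcal/mol: the gap (the 3-pyridyl member's barrier less the methoxymethyl member's) goes from -1.1 kcal/mol to -1.2 kcal/mol and so moves by 0.1 kcal/mol. Among 236 counted pairs that 163 reactions of the class form, the median size of a barrier's move is 0.6 kcal/mol, that of a gap's move 0.5 kcal/mol; 1.2 kcal/mol or less is the move of eight gaps in ten; the order that is called in electronic energy, in 158 pairs, stands in free energy in 127, is turned round in 2 and is too close to call in 29; this pair is among those counted. With a further pair of the class in view, the gap in free energy is usually found within 1.2 kcal/mol of the gap in electronic energy; the barriers themselves move somewhat further: 0.6 kcal/mol in the median against 0.5 kcal/mol, less than twice as far; these numbers leave aside how near the harmonic treatment comes to the truth. Here the gap moves by 0.1 kcal/mol, which is within the allowance of 1.2 kcal/mol; the pair's order holds: the 3-pyridyl member has the lower barrier in electronic energy and in free energy.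

How often such an estimate holds was counted on some computed cases of the class; for further cases it may hold less often.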